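`C[C:8]1=[C:5](C(F)(F)F)[CH2:3][C:6](=O)[O:4][CH2:1]1`

Start with what sits around the ring. It has six members, and its one carbon-carbon double bond joins C8, which carries a methyl group, to C5, which carries a trifluoromethyl group. C3 is a plain methylene between C5 and the ester carbon C6. C1 is another methylene, between C8 and the ring oxygen O4. The step as drawn is `C[C:8]1=[C:5](C(F)(F)F)[CH2:3][C:6](=O)[O:4][CH2:1]1>>C[C:8]([C:5](C(F)(F)F)=[CH2:3])=[CH2:1].O=[C:6]=[O:4]`.

The step drawn here, read from left to right, is a retro-hetero-Diels-Alder loss of carbon dioxide from a 3,6-dihydro-2-pyranone to a diene.

Reading across the arrow, C3-C6 and C1-O4 break, so the ring comes apart into two molecules. C6 leaves with both of its oxygens as carbon dioxide. C3-C5 rises to a double bond, C8-C1 rises to a double bond, O4-C6 rises to a double bond, and C5-C8 drops to a single bond. The four carbons that stay behind make up the diene, with the methyl and trifluoromethyl groups still in place.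

How high is the climb to the saddle point? How far apart do the numbers lie from one level to the next? And on which side of zero does the reaction energy land?

The saddle point and the minima on both sides were optimised at B3LYP-D3(BJ)/def2-SVP, and each other level here is a single point on those structures.

The level is B3LYP-D3(BJ)/def2-SVP in the gas phase and the energies are given in electronic energy, unless something else is named; a barrier is counted from the reactant at its lowest located minimum. For this ring opening, the calculation arrives at a 43.9 kcal/mol barrier in electronic energy above the reactant at its lowest located minimum at B3LYP-D3(BJ)/def2-SVP in the gas phase. With another basis set, the climb comes out as a 41.5 kcal/mol barrier in electronic energy above the reactant at its lowest located minimum at B3LYP-D3(BJ)/def2-TZVP//B3LYP-D3(BJ)/def2-SVP in the gas phase. With another functional, the saddle point stands at a 52.0 kcal/mol barrier in electronic energy above the reactant at its lowest located minimum at ωB97X-D/def2-SVP//B3LYP-D3(BJ)/def2-SVP in the gas phase.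

Now the two ends of the step, the ring against the diene and carbon dioxide. Here the starting figure is a reaction energy in electronic energy between the separate, relaxed molecules of the two sides at B3LYP-D3(BJ)/def2-SVP in the gas phase that comes to 3.1 kcal/mol. The next entry is a reaction energy in electronic energy between the separate, relaxed molecules of the two sides at B3LYP-D3(BJ)/def2-TZVP//B3LYP-D3(BJ)/def2-SVP in the gas phase that comes to -3.6 kcal/mol. The last entry is a reaction energy in electronic energy between the separate, relaxed molecules of the two sides at ωB97X-D/def2-SVP//B3LYP-D3(BJ)/def2-SVP in the gas phase that comes to 7.1 kcal/mol.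

That leaves the barrier at each single point, set beside the barrier at the level of the geometry. Going from B3LYP-D3(BJ)/def2-SVP to B3LYP-D3(BJ)/def2-TZVP//B3LYP-D3(BJ)/def2-SVP, in electronic energy in the gas phase, lowers the barrier, counted from the reactant at its lowest located minimum, by 2.4 kcal/mol. Going from B3LYP-D3(BJ)/def2-SVP to ωB97X-D/def2-SVP//B3LYP-D3(BJ)/def2-SVP, in electronic energy in the gas phase, raises the barrier, counted from the reactant at its lowest located minimum, by 8.1 kcal/mol.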